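Start with what sits on the reacting atoms, and read it off the reaction as drawn: `O=[c:8]1[o:2][c:5](-c2cccc(-c3ccccc3F)c2)[n:9][s:6]1>>O=[C:8]=[O:2].Fc1ccccc1-c1cccc([C:5]#[N+:9][S-:6])c1`. As drawn, from left to right, this step is a loss of carbon dioxide from a 1,3,4-oxathiazol-2-one to a nitrile sulfide. What does C5 carry? It carries a phenyl ring, and that phenyl ring bears a second aryl group at its meta position: a fluorophenyl ring, with the fluorine ortho to the bond that joins the two rings. And C8? It carries a carbonyl oxygen and no other group. O2, N9 and S6 carry nothing outside the ring.

Now the ring itself. You count five atoms, in the order C8, O2, C5, N9, S6, and the drawing closes the ring from S6 back to C8. O2 therefore links C5 to C8, while N9 and S6 form the bridge on the other side.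

Which bonds must break? Two of them: C5-O2 and S6-C8. Both are ring bonds, and they share no atom. Cut both and you have two fragments: one holds C8, O2 and the carbonyl oxygen, the other holds C5, N9 and S6 with the aryl group. As drawn, no bond forms between atoms that were not already bonded.

What is new in the products? In carbon dioxide, C8 bears two double bonds to oxygen, and C8-O2 is one of them. The other fragment is an open chain: C5-N9 is drawn as a triple bond, N9 bears a formal positive charge, and S6, now terminal, bears a formal negative charge.

Geometries from B3LYP-D3(BJ)/def2-SVP; on them electronic energies in the gas phase, barriers from the reactant at its lowest located minimum. The barrier of this step: 40.1 kcal/mol at M06-2X/def2-TZVP; 41.1 kcal/mol at ωB97M-V/def2-TZVP; the move, +1.0 kcal/mol. Among the 170 steps of its class computed alike the median move is +1.1 kcal/mol; between +0.7 kcal/mol and +1.2 kcal/mol lie eight of ten: this step lies inside that span. In eight of ten or more of these steps the class's median, added to the barrier at M06-2X/def2-TZVP, gave the barrier at ωB97M-V/def2-TZVP to within 0.4 kcal/mol: on a next step of the class computed alike allow for that much. On this step itself 40.1 kcal/mol with the median added gives 41.2 kcal/mol, 0.1 kcal/mol from the 41.1 kcal/mol at ωB97M-V/def2-TZVP: within that allowance; without the median added the miss is 1.0 kcal/mol; this step is one of the 170 steps counted.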